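`C[N:6]=[N+:2]=[N-:9].CC(=O)OCC[C:1]#[CH:3]>>CC(=O)OCC[c:1]1[n:6](C)[n:2][n:9][cH:3]1`

`C=C[N:6]=[N+:2]=[N-:9].CC(=O)OCC[C:1]#[CH:3]>>C=C[n:6]1[n:2][n:9][cH:3][c:1]1CCOC(C)=O`

The pair shown is made of two reactions of a single class: from left to right as drawn, a 1,3-dipolar cycloaddition of an azide to an alkyne each time.

One change separates the two drawings: the methyl group on N6 in the methyl member is a vinyl group on N6 in the vinyl member. On the left-hand side of each reaction stand two molecules. One is an azide, with N6, N2 and N9 in a row, the positive formal charge on N2 and the negative one on N9. The other is a terminal alkyne, with C1 triply bonded to C3; C3 carries the hydrogen, and C1 carries the two-carbon chain that ends in the acetate ester. On the right-hand side stands one molecule, a triazole with the five-membered ring N6, N2, N9, C3, C1. The new bonds are N6-C1 and N9-C3, the same two in both members. The triple bond between C1 and C3 is gone, and so is the double bond between N2 and N6, though each pair of atoms stays joined in the ring. The formal charges are gone too. The changed group sits directly on N6, an atom whose bonds change: at the end of the azide on the left-hand side, on a ring nitrogen on the right-hand side.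

What is compared throughout is the electronic reaction energy in the gas phase; lower means more negative or less positive, and a lower member is named only where the two differ by more than 1.0 kcal/mol; reactants and products keep the structures optimised at B3LYP-D3(BJ)/def2-SVP, at whichever level their energy is computed; either member's reaction energy is a difference between the separate, relaxed molecules of the two sides: right-hand side less left-hand side.

For the reaction energy at B3LYP-D3(BJ)/def2-SVP the calculation returns -76.9 kcal/mol for the methyl member and -73.7 kcal/mol for the vinyl member; the two differ by 3.2 kcal/mol, with the methyl member the lower.

Taken at ωB97M-V/def2-TZVP, the reaction energy is -76.5 kcal/mol in the methyl member's case and -73.3 kcal/mol in the vinyl member's: the methyl member is lower in reaction energy by 3.2 kcal/mol.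

Run the vinyl member's reaction forwards and the methyl member's backwards, on paper: the energy of that exchange is the vinyl member's reaction energy less the methyl member's.

On going from B3LYP-D3(BJ)/def2-SVP to ωB97M-V/def2-TZVP the reaction energy of the methyl member shifts by +0.4 kcal/mol, the one of the vinyl member by +0.4 kcal/mol: the difference stays at +3.2 kcal/mol, the same to the tenth.

Within the class (420 counted pairs from 327 reactions), by size, reaction energies shift by 0.6 kcal/mol in the median and differences change by 0.4 kcal/mol; eight in ten differences change by no more than 0.8 kcal/mol; a lower member is named at B3LYP-D3(BJ)/def2-SVP in 264 pairs; at ωB97M-V/def2-TZVP that member stays lower in 237, gives way in none, and the call is too close in 27; that count includes this pair.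

For a pair of the class that was not counted, no correction is applied: the difference at B3LYP-D3(BJ)/def2-SVP is taken over at ωB97M-V/def2-TZVP, and eight times out of ten that misses by 0.8 kcal/mol or less; of the 264 ranked pairs the ranking survives in 237; single reaction energies are shifted more, but less than twice as much: 0.6 kcal/mol against 0.4 kcal/mol in the median; the accuracy of either level is not what these counts test.

The rule holds exactly here: the difference is the same to the tenth at both settings; at B3LYP-D3(BJ)/def2-SVP as at ωB97M-V/def2-TZVP, the lower reaction energy belongs to the methyl member.

How often such an estimate holds was counted on some computed cases of the class; for further cases it may hold less often.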